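No group other than hydrogen sits on or next to the reacting atoms of this step, `[H]/[N:6]=[CH:3]/[N:1]=[CH2:4]>>[N:1]1=[CH:3][NH:6][CH2:4]1`. Steps of two public data sets, computed anew, with the same pattern of forming, breaking and order-changing bonds between the same elements make up its class. The reactant is an open, uncharged chain of four heavy atoms, N6, C3, N1 and C4 in that sequence, and every one of the four takes part in the step. Nitrogen and carbon alternate along the chain, so one end is a nitrogen and the other a carbon. N6 stands at one end and bears a single hydrogen. C3 bears one hydrogen as well and links N6 to N1. N1 bears no hydrogen and is bonded to its two chain neighbours, C3 and C4. C4, at the other end, is a methylene end with two hydrogens. Two carbon-nitrogen double bonds are drawn in the reactant, C3-N6 and C4-N1, and the single bond C3-N1 joins them. One molecule enters the step and one leaves it, with the same atoms on both sides and no formal charge on either. The two chain ends are the atoms that meet: C4-N6 forms, a new bond between the methylene carbon and the nitrogen that bears hydrogen. In the same step C3-N6 drops to a single bond, C4-N1 drops to a single bond and C3-N1 rises to a double bond. No drawn bond breaks, and every hydrogen stays on its atom. At the saddle point the reacting atoms form a ring of four atoms. The product, `[N:1]1=[CH:3][NH:6][CH2:4]1`, is a four-membered ring closed by the new C4-N6 bond, with C3-N1 as its one double bond and N6 now bearing its hydrogen between two single bonds. Counted from the minimum at the reactant end of the path: electronic energies, gas phase, geometries from B3LYP-D3(BJ)/def2-SVP throughout. At B3LYP/def2-SVP this step's barrier is 37.1 kcal/mol, at B3LYP-D3(BJ)/def2-SVP 37.2 kcal/mol: a move by +0.1 kcal/mol. Its class, 33 steps computed alike, has a median of -0.2 kcal/mol for that change, with eight of ten from -0.5 kcal/mol to +0.1 kcal/mol: this step lies at the upper edge of that span. A small median move, -0.2 kcal/mol: what counts on a next step of this class computed alike is the allowance, 0.3 kcal/mol around the barrier at B3LYP/def2-SVP with the median added: it held in eight of ten or more of these steps. This step's own sum, 36.9 kcal/mol, misses its barrier at B3LYP-D3(BJ)/def2-SVP by 0.3 kcal/mol: within the allowance; without the median added the miss is 0.1 kcal/mol; this step is one of the 33 steps counted.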